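`[CH2:9]1[C:7]([CH2:8][CH2:5][N:1]([CH2:6]CCC(=O)c2ccc(cc2)F)[CH2:2]1)([C:4](=O)N)[NH2:3]`

A: The part that moves is the ring path C9-C2-N1-C5-C8-C7, in this molecule: `[CH2:9]1[C:7]([CH2:8][CH2:5][N:1]([CH2:6]CCC(=O)c2ccc(cc2)F)[CH2:2]1)([C:4](=O)N)[NH2:3]`.

B: What happens here is a piperidine ring moving out of its chair.

A: What sits on that ring?

B: N1 and C7 face each other across it, and they are the two ring atoms that carry groups. N1 holds C6, the first carbon of an unbranched chain. That chain ends in a ketone whose carbonyl carbon bears a benzene ring, with fluorine opposite the attachment. C7 holds N3, an amino group, and C4, the carbon of a primary amide. C2, C5, C8 and C9 are plain methylene carbons.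

A: Which method follows the motion?

B: The neural network potential OrbMol v2 produced coordinates and energies.

A: The drawing leaves the directions of those groups open. How do they stand?

B: C6 on N1 is equatorial, C4 on C7 is equatorial and N3 on C7 is axial in the starting chair.

A: Which of the two chairs lies lower?

B: Whether this chair is the lower of the two was not computed.

A: What shape does the ring reach?

B: The ring sets out as a chair and finishes as a twist-boat. The ring's puckering amplitude goes from 0.56 Å in the chair to 0.56 Å at the transition state and to 0.78 Å in the twist-boat.

A: Does the ring nitrogen change its shape on the way?

B: In the chair the sum of the three bond angles at N1 is about 335°, at the saddle point 342°, in the twist-boat about 340°.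

A: What does the fold cost?

B: Barriers start from the starting form, as gas-phase electronic energy, except where stated. The path crosses a saddle point 11.9 kcal/mol above the start in electronic energy, with a barrier of 12.0 kcal/mol in free energy at 298 K, low modes after Grimme. One starting conformer stands behind the barrier. Counted from the start, the final form is 6.0 kcal/mol higher in electronic energy. In free energy at 298 K the end lies at 6.2 kcal/mol against the start.

A: How deep is the well that holds the twist-boat?

B: That well takes 5.9 kcal/mol in electronic energy for the reverse step.

A: What stands behind those energies?

B: The potential was fitted to ωB97M-V with def2-TZVPD.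

A: Does the path go on from the twist-boat?

B: This is the first leg of a ring inversion; the way on to the other chair was not computed.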